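`CC(C)(C)/[CH:8]=[CH:1]/[CH+][C:7](Cl)=[CH2:5]`

A tert-butyl group sits on C8 and a chlorine on C7 in `CC(C)(C)/[CH:8]=[CH:1]/[CH+][C:7](Cl)=[CH2:5]>>CC(C)(C)[C@H:8]1[CH2:5][C+:7](Cl)C=[CH:1]1`. The step drawn here, read from left to right, is a 4 pi electrocyclic ring closure of a pentadienyl cation.

What does the open chain look like? It has five carbons in a row: C8, C1, an unlabelled carbon, C7 and C5. The unlabelled carbon bears one hydrogen and the formal positive charge, and it stands between C1 and C7. C8 and C1 share a double bond, and C7 and C5 share a second one.

What does each reacting atom carry in the reactant? C8 holds one hydrogen and the tert-butyl group. C1 holds one hydrogen. C7 holds the chlorine and no hydrogen. C5 is a methylene end with two hydrogens.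

Which bonds change? One bond forms: C5-C8 joins the two ends of the chain. C5-C7 drops to a single bond. C1-C8 drops to a single bond. No bond breaks, and the bonds to the chlorine and to the tert-butyl group are untouched.

What is new in the product? The chain has closed to a five-membered carbon ring. C8 is now a stereocentre bearing hydrogen and the tert-butyl group, with C5 as its methylene neighbour in the ring. The formal positive charge stands on C7, next to the chlorine. The one double bond left in the ring joins C1 to the carbon that carried the charge in the open chain.

Gas phase, electronic energies, barriers from the reactant at its lowest located minimum; the geometries come from B3LYP-D3(BJ)/def2-SVP. This step's barrier reads 11.9 kcal/mol at M06-2X/def2-TZVP and 10.5 kcal/mol at ωB97M-V/def2-TZVP, a move by -1.4 kcal/mol. Eight of ten of the 188 steps of its class computed alike show a move between -1.7 kcal/mol and -0.8 kcal/mol, with a median of -1.2 kcal/mol: this step lies inside that span. The barrier at M06-2X/def2-TZVP with the class's median added came within 0.5 kcal/mol of the barrier at ωB97M-V/def2-TZVP in eight of ten or more of these steps: allow for as much on a next step of the class. This step's own sum, 10.7 kcal/mol, misses its barrier at ωB97M-V/def2-TZVP by 0.2 kcal/mol: within the allowance; taken as it is, the barrier at M06-2X/def2-TZVP misses that at ωB97M-V/def2-TZVP by 1.4 kcal/mol; this step is one of the 188 steps counted.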